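The forecaster could see the structures, the bonds that change, the level and the medium, but it could see no number of the calculation. The step as drawn is `COC[C:5]1=[CH:8][CH2:6][S:9](=O)(=O)[C@H:4]1C>>COC/[C:5]([CH:8]=[CH2:6])=[CH:4]/C.O=[S:9]=O`.

The step drawn here, read from left to right, is a cheletropic loss of sulfur dioxide from a 3-sulfolene to a diene.

The ring of `COC[C:5]1=[CH:8][CH2:6][S:9](=O)(=O)[C@H:4]1C` has five members. S9 carries two oxygens and stands between C4 and C6, and C5 and C8 share the drawn double bond. C4 bears a methyl group, C6 is a bare methylene and C5 bears the methoxymethyl group. C6-S9 and C4-S9 break. C6-C8 rises to a double bond, C5-C4 rises to a double bond and C8-C5 drops to a single bond. The four carbons end as the diene `C=C/C(=C\C)COC`, and the sulfur leaves as `O=S=O`.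

What would someone with only these structures make of the height of the barrier? The forecaster reasoned that strong carbon-sulfur bonds would make this loss costly. It expected the methyl group on C4 to lower the barrier slightly.

Which of the two bonds would stretch further? The forecaster judged that a carbon-sulfur bond to the more substituted C4 would break more easily than one to the bare methylene C6. It expected C4-S9 to be stretched further than C6-S9 at the saddle point.

And the look of the saddle point? The forecaster pictured a central transition state.

Now to the calculation, and to the lengths of the two carbon-sulfur bonds. The optimised structure of the ring has C6-S9 at 1.84 Å at the reactant end of the path and C4-S9 at 1.85 Å. On the methylene side the distance comes to C6-S9 at 2.39 Å at the transition state. The forecast of 2.25 Å for C6-S9 is 0.14 Å shorter than the calculated value and counts as a hit. The methyl side has C4-S9 at 2.36 Å. The forecast of 2.40 Å for C4-S9 is 0.04 Å longer than the calculated value and counts as a hit.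

Bond orders are Wiberg bond orders in the IAO basis and charges are IAO charges, at B3LYP-D3(BJ)/def2-SVP. How far have the bonds come? The three carbon-carbon bonds of the frame show C6-C8 with a bond order of 1.42 at the transition state, C5-C4 with a bond order of 1.33 and C8-C5 with a bond order of 1.46. The pair that breaks shows C6-S9 with a bond order of 0.31 and C4-S9 with a bond order of 0.32. The two breaking bonds have made 60% of their change in bond order on average. The blind forecast that the transition state would be central holds: the transition state is central.

How many stages does the path have? The path has a single stage, and along the path C6-S9 and C4-S9 change together.

What do the charges on the atoms that part company do? The sulfur atom carries S9 with a charge of 1.90 e at the reactant end of the path and S9 with a charge of 1.47 e at the transition state. For the methylene carbon the pair is C6 with a charge of -0.44 e at the reactant end of the path and C6 with a charge of -0.31 e at the transition state. For the carbon with the methyl group it is C4 with a charge of -0.28 e at the reactant end of the path and C4 with a charge of -0.15 e at the transition state.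

That leaves the energies, and the question of how high the climb is. The level is ωB97M-V/def2-TZVP//B3LYP-D3(BJ)/def2-SVP in the gas phase and the energies are given in electronic energy, unless something else is named; a barrier is counted from the minimum at the reactant end of the path. Between the two ends of the path stands a reaction energy in electronic energy between the minima at the two ends of the path at ωB97M-V/def2-TZVP//B3LYP-D3(BJ)/def2-SVP in the gas phase that comes to 17.6 kcal/mol. In the calculation, the barrier in electronic energy above the minimum at the reactant end of the path in the gas phase, always with the saddle point and the minima on both sides as optimised at B3LYP-D3(BJ)/def2-SVP, comes to 23.5 kcal/mol at B3LYP-D3(BJ)/def2-SVP, 38.0 kcal/mol at PBE0-D3(BJ)/def2-TZVP, 33.4 kcal/mol at ωB97X-D/def2-SVP, 39.7 kcal/mol at ωB97X-D/def2-TZVP and 39.7 kcal/mol at ωB97M-V/def2-TZVP. The blind forecast of 33.0 kcal/mol for the barrier in electronic energy above the minimum at the reactant end of the path at ωB97M-V/def2-TZVP//B3LYP-D3(BJ)/def2-SVP in the gas phase lies 6.7 kcal/mol under the calculated value.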